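The question asks which bonds change in `C[C:1]([CH+]/[CH:6]=[CH:3]/C(F)(F)F)=[CH2:5]>>C[C+:1]1C=[CH:6][C@@H:3](C(F)(F)F)[CH2:5]1`, what stands at the reacting atoms, and what barrier belongs to the step.

The bond C5-C3 has to form, C5-C1 drops to a single bond, and C6-C3 drops to a single bond. As drawn, from left to right, this step is a 4 pi electrocyclic ring closure of a pentadienyl cation.

The reactant is an open cation with a chain of five carbons, read in the order C5, C1, an unlabelled methine carbon, C6, C3. C5 is a methylene end, doubly bonded to C1. C1 bears a methyl group and is singly bonded to the methine carbon, which carries the formal positive charge as drawn. That carbon is singly bonded to C6, and C6 is doubly bonded to C3. C6 bears one hydrogen. C3, the other chain end, bears one hydrogen and the trifluoromethyl group. Across C6-C3 the methine carbon and the trifluoromethyl group are drawn trans. No atom leaves and none enters: reactant and product are isomers, and each carries one positive charge.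

The product is a five-membered carbon ring, closed by the new bond C5-C3, with C1, C5, C3, C6 and the former methine carbon as its ring atoms. C5 is now a ring methylene between C1 and C3. C3 is now a saturated ring carbon bearing hydrogen, the trifluoromethyl group, C5 and C6, and it is drawn as a stereocentre of one configuration. C6 now has its double bond to the former methine carbon. The formal positive charge is drawn on C1, which has the methyl group and two ring carbons as neighbours.

Barriers from the reactant at its lowest located minimum, in electronic energy, in the gas phase, on geometries optimised at B3LYP-D3(BJ)/def2-SVP. 11.8 kcal/mol at B3LYP/def2-SVP, 10.2 kcal/mol at B3LYP-D3(BJ)/def2-SVP: this step's barrier moves by -1.6 kcal/mol between the two. Of its class 188 steps are computed alike: for them that move has a median of -1.3 kcal/mol, and eight of ten lie between -2.4 kcal/mol and -0.2 kcal/mol: this step lies inside that span. The barrier at B3LYP/def2-SVP with the class's median added came within 1.1 kcal/mol of the barrier at B3LYP-D3(BJ)/def2-SVP in eight of ten or more of these steps: allow for as much on a next step of the class. For this step the sum is 10.5 kcal/mol and the barrier at B3LYP-D3(BJ)/def2-SVP 10.2 kcal/mol: 0.3 kcal/mol apart, within the allowance; with nothing added the two barriers lie 1.6 kcal/mol apart; this step is itself among the 188 steps counted.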